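How high is the barrier when this nitrile oxide adds across the double bond of this aldehyde, and how far does the number differ from one calculation to the next?

Let us begin with the drawing, and leave energies aside for the moment: `Fc1ccc([C:1]#[N+:7][O-:9])cc1.C[C:3](C=O)=[CH2:5]>>C[C@@:3]1(C=O)[O:9][N:7]=[C:1](c2ccc(F)cc2)[CH2:5]1`. On the left stands the nitrile oxide. Its reacting chain runs C1, N7, O9. C1 carries the para-fluorophenyl ring and is triple-bonded to N7, N7 bears the formal positive charge, and O9, at the other end of the chain, bears the formal negative charge. The second partner is a small aldehyde with a carbon-carbon double bond between C3 and C5. C5 is a bare methylene end with two hydrogens and no other group. C3 carries a methyl group and the formyl group, and the formyl carbon is bonded directly to C3. Each partner offers two reacting ends: C1 and O9 on one, C5 and C3 on the other.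

Now look at the right-hand side. C1 is joined to C5, and O9 is joined to C3, so a five-membered ring closes. Going round, that ring reads C3, O9, N7, C1, C5. C1-C5 forms and O9-C3 forms in the same step, and C5-C3 drops to a single bond. C1 still holds the fluorophenyl ring, and it is double-bonded to N7 in the product. C3 ends up holding four different groups: the methyl group, the formyl group, O9 and C5. The product is drawn with one configuration at that centre. At the transition state the formyl group is s-cis to the reacting C5-C3 double bond, and the reacting atoms form a ring of five atoms.

Energies are electronic, at B3LYP-D3(BJ)/def2-SVP; the barrier is counted from the complex of the two partners; each number in a solvent rests on single points at the gas-phase geometries and is set against the gas phase; 0.5 kcal/mol or less counts as about the same. In the calculation, the step that joins C1 to C5 and O9 to C3 has a barrier of 14.3 kcal/mol in the gas phase. In acetonitrile the conductor-like model lowers the barrier by 2.0 kcal/mol and SMD lowers it by 2.2 kcal/mol. In toluene the conductor-like model lowers the barrier by 1.0 kcal/mol and SMD lowers it by 1.0 kcal/mol. The formyl group on C3 keeps its carbon-oxygen double bond as drawn. Of the two solvents in the conductor-like model, acetonitrile gives the lower barrier, by 1.0 kcal/mol. The charges are IAO charges. The labelled atoms are, as drawn, C1, N7 and O9 of the nitrile oxide and C3 and C5 of the aldehyde; at them C1-C5 and O9-C3 form, C5-C3 drops to a single bond, and C1-N7 goes from a triple to a double bond. At the transition state the labelled atoms bear about as much charge, signs aside, as at the reactant end of the path. In every 100 steps computed alike whose labelled atoms bear about as much charge, signs aside, at the transition state, acetonitrile in the conductor-like model lowers the barrier in 48, raises it in 17 and leaves it about the same in 35: this step belongs to the 48 with the lower barrier; in SMD acetonitrile lowers this step's barrier.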